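Which bonds change in `C[C:2]([CH3:9])=[CH:7]/[CH:3]=[N:6]/c1ccc(C(F)(F)F)cc1>>C[C:2](=[CH2:9])/[CH:7]=[CH:3]\[NH:6]c1ccc(C(F)(F)F)cc1`, and how much do I allow for on its barrier?

H9-N6 is the bond that forms and H9-C9 is the bond that breaks. As drawn, from left to right, this step is a [1,5] sigmatropic shift of hydrogen from a methyl group, cis to the imine carbon and facing the lone pair of nitrogen, to the nitrogen of a 1-azadiene, giving a dienamine. Take the reactant from the nitrogen end. N6 carries a benzene ring, and that ring holds a trifluoromethyl group para to N6. N6 is double-bonded to C3, the imine carbon, and the benzene ring and C7 stand trans across that double bond. C3 bears one hydrogen and is joined to C7 by a single bond. C7 also bears one hydrogen and is double-bonded to C2. C2 carries two methyl groups, and C9 is the carbon of the one that gives up H9. H9 starts as one of the three hydrogens on C9. The chain C9, C2, C7, C3, N6 has five heavy atoms, and H9 passes from one end of it to the other.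

In the product, C9 is a methylene end: C9-C2 rises to a double bond. C7-C3 also rises to a double bond, with C2 and N6 cis across it, while C2-C7 drops to a single bond and C3-N6 drops to a single bond. N6 now bears the former H9, C3 and the benzene ring, as the nitrogen of a secondary amine.

Both barriers are electronic energies in the gas phase, counted from the reactant at its lowest located minimum, on geometries from B3LYP-D3(BJ)/def2-SVP. Between B3LYP/def2-SVP and B3LYP-D3(BJ)/def2-SVP this step's barrier moves by -0.6 kcal/mol: from 25.6 kcal/mol to 25.0 kcal/mol. Computed alike, 193 steps of its class show a median move of -0.7 kcal/mol; eight of ten moves range from -1.4 kcal/mol to -0.4 kcal/mol: this step lies inside that span. For a next step of this class computed alike: add the class's median to the barrier at B3LYP/def2-SVP and allow for 0.7 kcal/mol: in eight of ten or more of these steps the sum lay that near the barrier at B3LYP-D3(BJ)/def2-SVP. With nothing added this step's barriers at B3LYP/def2-SVP and at B3LYP-D3(BJ)/def2-SVP lie 0.6 kcal/mol apart; with the median added the sum reads 24.9 kcal/mol and misses by 0.1 kcal/mol: within the allowance. This step is one of the 193 steps counted.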